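Every bond stays in place on both sides of this step, from the pyridone ring with its carbonyl, hydroxyl and phenyl groups to the saturated carbon ring at the end of its methylene link: `[CH2:7]([CH:4]1[CH2:1][CH2:2][C:9]([CH2:8][CH2:3]1)([CH3:6])[CH3:5])c1[nH]c(c(-c2ccccc2)c(c1)O)=O`. The source of both geometries and energies is a neural network potential named OrbMol v2. The part that moves is the carbon ring running C9-C2-C1-C4-C3-C8 and closing back on C9. The step is a cyclohexane ring leaving its chair. Four of its atoms, C1, C2, C3 and C8, are plain methylene groups and carry only hydrogens. C9 carries a pair of methyl groups, C5 and C6, and stands across the ring from C4. C4 carries a single hydrogen and the methylene C7, which ties the carbon ring to the pyridone, with the phenyl group and the hydroxyl further along that aromatic ring.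

The drawing leaves the shape open. Which way do C5, C6 and C7 point at the start? Is the starting chair the better of the available chairs? What shape does the ring reach at the end of the step, and how far does it pucker on the way? How much energy does the climb take, and where does the end form lie against the start?

In the chair, C6 on C9 is axial, C5 on C9 is equatorial and C7 on C4 is equatorial. The path starts from this chair, which need not be the lower one. A chair lies at the start and a twist-boat at the end. The ring's puckering amplitude moves from 0.56 Å through 0.57 Å at the saddle point to 0.79 Å. The potential aims to copy ωB97M-V in def2-TZVPD. Now for the energy along this path. The scale is gas-phase electronic energy, from the starting form. Leaving the chair takes a barrier of 12.6 kcal/mol. The barrier comes from one starting conformer. Counted from the start, the final form is 5.1 kcal/mol higher. The twist-boat then faces a barrier of 7.5 kcal/mol for the way back. This is the first leg of a ring inversion; the way on to the other chair was not computed.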